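`CC/[CH:3]=[N+:6](/C)[O-:8].CS[C:4]#[C:9]C>>CC[C@H:3]1[N:6](C)[O:8][C:4](SC)=[C:9]1C`

`CC/[CH:3]=[N+:6](/C)[O-:8].C[C:9]#[C:4]C(F)(F)F>>CC[C@@H:3]1[N:6](C)[O:8][C:4](C(F)(F)F)=[C:9]1C`

One class holds both reactions shown: taken from left to right as drawn, either one is a 1,3-dipolar cycloaddition of a nitrone to an alkyne.

Same in both: the methylthio member and the trifluoromethyl member each have the same nitrone on the left-hand side, with C3 double-bonded to N6, an ethyl group and a hydrogen on C3, a methyl group on N6, and O8 on N6. N6 carries the formal plus charge, O8 the formal minus. Its partner is an alkyne, C4 triple-bonded to C9, with a methyl group on C9. On the right-hand side of each stands one molecule, a ring of five atoms running C3, N6, O8, C4, C9. Two bonds are new there: C3-C9 and O8-C4. No drawn bond is gone outright, but C3-N6 drops to a single bond, C4-C9 is now a double bond in the ring, and the formal charges on N6 and O8 are gone. Note for later: the one changed group is the one on C4. In the methylthio member sulfur is the atom bonded to C4; in the trifluoromethyl member it is a carbon bearing three fluorines. On both sides of each reaction, that group sits directly on an atom whose bonds change: on the left on an alkyne end, on the right on the ring carbon that holds O8 and the double bond to C9.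

A reaction energy is, for both members, the difference between the separate, relaxed molecules of the two sides, left-hand side subtracted from right-hand side; lower means more negative or less positive, and a lower member is named only where the two differ by more than 1.0 kcal/mol; gas phase and electronic energy are common to the four reaction energies; the four numbers rest on the structures optimised at B3LYP-D3(BJ)/def2-SVP.

For the reaction energy at M06-2X/def2-TZVP the calculation returns -45.1 kcal/mol for the methylthio member and -46.2 kcal/mol for the trifluoromethyl member, so that the trifluoromethyl member lies 1.1 kcal/mol lower.

The methylthio member has a reaction energy of -48.9 kcal/mol at ωB97M-V/def2-TZVP, the trifluoromethyl member one of -49.3 kcal/mol; the two differ by 0.4 kcal/mol: too close to call.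

Run the trifluoromethyl member's reaction forwards and the methylthio member's backwards, on paper: the energy of that exchange is the trifluoromethyl member's reaction energy less the methylthio member's.

As the level changes, the methylthio member's reaction energy shifts by -3.8 kcal/mol, the trifluoromethyl member's by -3.1 kcal/mol: the difference goes from -1.1 kcal/mol to -0.4 kcal/mol, a change of 0.7 kcal/mol.

In this class, where 474 pairs of 451 reactions are counted, the median shift of a reaction energy is 2.8 kcal/mol in size, the median change of a difference 0.3 kcal/mol; eight in ten differences change by 0.6 kcal/mol or less; of 319 pairs with a lower member at M06-2X/def2-TZVP, that member is still the lower at ωB97M-V/def2-TZVP in 298, the other one in none, and the call is too close in 21; the pairs counted for the class include this pair.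

If a further pair from the class is to be judged, the difference at M06-2X/def2-TZVP is kept as the estimate at ωB97M-V/def2-TZVP, with 0.6 kcal/mol either way covering eight cases out of ten; the ranking is kept in 298 of 319 ranked pairs; one reaction energy alone shifts by 2.8 kcal/mol in the median, at least double the 0.3 kcal/mol of a difference; what is measured is the change of level, not the error of either level.

In this pair the difference changes by 0.7 kcal/mol, outside the rule's 0.6 kcal/mol; and a ranking is possible at M06-2X/def2-TZVP (the trifluoromethyl member lower) but not at ωB97M-V/def2-TZVP.

How often such an estimate holds was counted on some computed cases of the class; for further cases it may hold less often.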